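How is the barrier of this step corrected, and what margin do I keep on a further step of its class?

Start with what sits on the reacting atoms in the drawing: `C/N=[C:8](\N)[C:3](C)(C)[C-:7]=[NH2+:2]>>C/N=[C:8](\N)[C:7]([NH2:2])=[C:3](C)C`. The steps of one class all share one pattern of changing bonds between the same elements; in this step a carbon-carbon bond forms, a carbon-carbon bond breaks, a carbon-carbon single bond becomes a double bond and a carbon-nitrogen double bond becomes a single bond; the members are steps that start from one molecule, taken from a public data set and computed anew. Of a structure only the changing bonds, and which of them have an atom in common, decide on membership; 9 non-hydrogen atoms is the largest member's size.

In the reactant, C3 is a quaternary carbon: it carries two methyl groups and stands between C7 and C8. C8 is the central carbon of an amidine group. It bears an amino group and a double bond to a nitrogen that carries a methyl group, and C8-C3 is its one link to the rest of the molecule. C7 bears no hydrogen and has two neighbours, C3 and N2. It carries a formal negative charge. N2, double-bonded to C7 and bearing two hydrogens, carries a formal positive charge, and the molecule as a whole is neutral. In this step C8-C3 breaks and C8-C7 forms, which hands the amidine group from C3 to the neighbouring C7. C7-N2 drops to a single bond and C7-C3 rises to a double bond. At the saddle point C3, C7 and C8 form a ring of three atoms, and N2 lies outside it. New in the product are the C8-C7 bond and the C7-C3 double bond; C7 now bears the amino group of N2 and the amidine group, and both formal charges are gone.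

In this class one molecule passes through the saddle point; level, geometries and harmonic frequencies: B3LYP-D3(BJ)/def2-SVP; an ideal gas, 298.15 K, 1 atm; barriers count from the minimum at the reactant end of the path. Zero-point energy, thermal enthalpy and entropy all change on the way up; the first two changes, and minus the temperature times the third, make the electronic barrier a free energy of activation. This step has an electronic barrier of 30.2 kcal/mol; in free energy it stands at 28.7 kcal/mol: a correction of -1.5 kcal/mol. Four in five of 114 counted steps of the class show a correction from -2.2 kcal/mol to -0.5 kcal/mol, median -1.3 kcal/mol; this step's correction lies inside that range. On a further step of the class take 1.3 kcal/mol off the electronic barrier and keep a margin of 0.9 kcal/mol: that held in at least four of five counted steps. For this step the median correction gives 28.9 kcal/mol, the computed barrier 28.7 kcal/mol: a gap of 0.2 kcal/mol, inside the margin.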